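Let's stand at the reactant end of the path and look at the ring while it is whole. Here is the reaction as drawn: `c1ccc([C@@H:4]2[N:9]=[CH:2][CH2:5]2)nc1>>c1ccc(/[CH:4]=[N:9]\[CH:2]=[CH2:5])nc1`. The step drawn here, read from left to right, is a four-electron ring opening of a 1-azetine.

What do you see on the left? A four-membered ring of C4, N9, C2 and C5. N9 and C2 share the double bond of the ring, C2 is joined to C5, C5 to C4, and C4 closes the ring back to N9. C4 carries the one substituent, a pyridine ring joined through its carbon next to the ring nitrogen. And on the right? An open chain: the pyridine ring on C4, then C4 double-bonded to N9, N9 single-bonded to C2, and C2 double-bonded to C5, which is now a methylene end.

Which bonds must change to get from one drawing to the other? Compare them atom by atom. C5-C4 breaks. C5-C2 rises to a double bond. N9-C4 rises to a double bond. C2-N9 drops to a single bond. That makes four bonds on your list, and one of them breaks, so the ring opens at C5-C4.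

Let's fix the terms for the walk along the path. Energies are given in electronic energy at B3LYP-D3(BJ)/def2-SVP in the gas phase, unless something else is named, and a barrier is counted from the minimum at the reactant end of the path, and bond orders are Wiberg bond orders in the IAO basis and charges are IAO charges.

Now look at C5-C4, the bond that has to break. Where does it stand on the climb? At 23% of the stretch of the path in which the bonds change the electronic energy at B3LYP-D3(BJ)/def2-SVP in the gas phase is 27.1 kcal/mol above the minimum at the reactant end of the path, with C5-C4 at 1.97 Å (bond order 0.77).

Now the saddle point. Where does the transition state lie? The transition state comes at 42% of the stretch of the path in which the bonds change, and judged by how far the bond changes have come, the transition state is central.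

How high is it? The calculation finds a barrier in electronic energy above the minimum at the reactant end of the path at B3LYP-D3(BJ)/def2-SVP in the gas phase that comes to 34.3 kcal/mol. Next to it stands a barrier in electronic energy above the minimum at the reactant end of the path at ωB97M-V/def2-TZVP//B3LYP-D3(BJ)/def2-SVP in the gas phase that comes to 38.7 kcal/mol.

How many stages do the bond changes take? Along the path the bonds change in one stage.

And the breaking bond, C5-C4: where on the path does it reach the midpoint of its change? C5-C4 is half changed at 43% of the stretch of the path in which the bonds change.

Then look once more at C5-C4, on the product side of the transition state. At 73% of the stretch of the path in which the bonds change the electronic energy at B3LYP-D3(BJ)/def2-SVP in the gas phase is 19.1 kcal/mol above the minimum at the reactant end of the path, with C5-C4 at 2.45 Å (bond order 0.16). The point at 73% of that stretch is not the path's end: its energy stands 25.0 kcal/mol above the minimum at the product end of the path. The step has a -5.9 kcal/mol reaction energy in electronic energy between the minima at the two ends of the path at B3LYP-D3(BJ)/def2-SVP in the gas phase.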